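Two bonds have to be made in `C/[CH:1]=[CH:3]/[CH:6]=[CH2:5].Fc1cc(F)cc(C[CH:2]=[O:8])c1>>C[C@H:1]1[CH:3]=[CH:6][CH2:5][C@@H:2](Cc2cc(F)cc(F)c2)[O:8]1`: C5-C2 and C1-O8. Along the way C2-O8 drops to a single bond, C3-C1 and C5-C6 each drop to a single bond, and C6-C3 rises to a double bond. That is the reaction of the 3,5-difluorophenyl member, with the aldehyde `Fc1cc(F)cc(C[CH:2]=[O:8])c1`. The ethoxy member differs in one group: its aldehyde is `CCOC[CH:2]=[O:8]`, and the diene stays `C=C/C=C/C`.

Where does the change sit? C2 gains a bond, and a methylene stands next to C2. The varied group hangs on that methylene, one carbon away from the reacting atoms. Two things are open at this point. Does a group at that distance touch the barrier at all? And does it touch the new bonds at the transition state? A sceptic wants the setting fixed before any number. The setting, unless another is named: electronic energy, ωB97M-V/def2-TZVP//B3LYP-D3(BJ)/def2-SVP, the gas phase, with a barrier measured from the separated molecules. For the barrier, the calculation finds that going from the 3,5-difluorophenyl member to the ethoxy member raises the barrier in electronic energy above the separated molecules at ωB97M-V/def2-TZVP//B3LYP-D3(BJ)/def2-SVP in the gas phase by 1.5 kcal/mol, from 19.7 kcal/mol to 21.2 kcal/mol.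

What has to be known next is what each transition state looks like. The calculation has an endo transition state for each member, its reacting atoms forming a ring of six atoms. Progress along a bond needs a yardstick: the bond orders are of Wiberg's kind, in the IAO basis, at B3LYP-D3(BJ)/def2-SVP. The bond to ask about next is C5-C2, at the carbon that carries the methylene, and then C1-O8. How far has each come, and do the two members part here? The two members are about the same in the mean share of their change in bond order that the two forming bonds have made, the share of its change in bond order that C5-C2 has made and the share of its change in bond order that C1-O8 has made, all at the transition state. Which of the two bonds has come further inside one member? C5-C2 is further along than C1-O8 at the transition state of the 3,5-difluorophenyl member.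

How evenly do the new bonds change? The two transition states show a synchronicity of 0.75 at the transition state of the 3,5-difluorophenyl member and a synchronicity of 0.80 at the transition state of the ethoxy member. And where on the path does each stand? The transition state is central in both members.

A sceptic also asks where the step ends. The reaction energy in electronic energy between the separate, relaxed molecules of the two sides at ωB97M-V/def2-TZVP//B3LYP-D3(BJ)/def2-SVP in the gas phase for the ethoxy member, -29.4 kcal/mol, is higher than that for the 3,5-difluorophenyl member, -30.5 kcal/mol. Last, how far does the effect on the barrier hang on the level of theory? The barrier in electronic energy above the separated molecules at B3LYP-D3(BJ)/def2-SVP in the gas phase for the 3,5-difluorophenyl member, 13.1 kcal/mol, is lower than that for the ethoxy member, 15.5 kcal/mol.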